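Let us put the reactant on the board, `C[C:6](C)=[CH:5][NH:8][C:3](=O)O`, and read what sits where. C6 is an alkene carbon that carries two methyl groups. It is doubly bonded to C5, which has one hydrogen and is joined to N8. N8 has its own hydrogen and holds C3, the carbon of a carboxyl group with a carbonyl oxygen and a hydroxyl group. The product is `[H]/[N:8]=[CH:5]/[C:6](C)(C)[C:3](=O)O`. There C3 stands on C6, which now bears four carbon neighbours, and N8 is doubly bonded to C5. So the carboxyl group migrates from nitrogen to carbon. The C3-C6 bond forms and the N8-C3 bond breaks. N8-C5 rises to a double bond, and C6-C5 drops to a single bond. The reacting atoms C3, N8, C5 and C6 make a ring of four atoms at the transition state.

What would one expect from the drawing alone? The forecaster reasoned that C6 is the nucleophilic end of the nitrogen-carbon-carbon unit and that C3 is the electrophile, so it expected the bond between them to begin changing before the nitrogen releases the carboxyl carbon. The cleavage was expected to come mostly beyond the saddle point, so the path should run in two stages through one saddle. The forecaster judged that the saddle point should be central in overall progress, since it pictured one bond mostly made and the other mostly intact there. The forecaster argued that the four-membered arrangement and the sacrifice of the conjugation of the starting material should make the barrier high.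

Now we walk the path, and we need our conventions on the board. For the energies, unless something else is named, an energy here is an electronic energy at B3LYP-D3(BJ)/def2-SVP in the gas phase, and a barrier is counted from the minimum at the reactant end of the path. For the bonding, bond orders are Wiberg bond orders in the IAO basis and charges are IAO charges.

We go straight to the top of the profile and look at the two bonds to the migrating carbon: at 47% of the stretch of the path in which the bonds change the electronic energy at B3LYP-D3(BJ)/def2-SVP in the gas phase is 68.8 kcal/mol above the minimum at the reactant end of the path, with C3-C6 at 2.02 Å (bond order 0.43), N8-C3 at 1.53 Å (0.79). That top is a barrier of 68.8 kcal/mol in electronic energy above the minimum at the reactant end of the path at B3LYP-D3(BJ)/def2-SVP in the gas phase. On the same geometry the second functional yields a barrier of 69.5 kcal/mol in electronic energy above the minimum at the reactant end of the path at ωB97M-V/def2-TZVP//B3LYP-D3(BJ)/def2-SVP in the gas phase. On the height, then, the blind forecast of 44.0 kcal/mol for the barrier in electronic energy above the minimum at the reactant end of the path at B3LYP-D3(BJ)/def2-SVP in the gas phase lies 24.8 kcal/mol under the calculated value.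

Where does this saddle sit among the bond changes? The blind forecast that the transition state would be central does not hold: judged by how far the bond changes have come, the transition state is early.

Next we ask how each of the two bonds to C3 moves through its own change. For the new bond, C3-C6 reaches half of its change at 48% of the stretch of the path in which the bonds change. For the old one, N8-C3 reaches half of its change at 61% of that stretch. As to the sequence, the blind forecast that C3-C6 would change before N8-C3 along the path has the numbers leaning in its favour: they put C3-C6 ahead, though not by enough on every measure for a firm call. Regarding the profile's form, the forecast that the path would run in two stages does not hold: the path has a single stage.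

What remains is the product end, where we look once more at C3 between its old and its new partner: at 99% of the stretch of the path in which the bonds change the electronic energy at B3LYP-D3(BJ)/def2-SVP in the gas phase is 27.1 kcal/mol above the minimum at the reactant end of the path, with C3-C6 at 1.60 Å (bond order 0.88), N8-C3 at 2.18 Å (0.08).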